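Start with what sits on the reacting atoms. The azide `Fc1ccc([N:7]=[N+:8]=[N-:5])cc1` carries a para-fluorophenyl ring on N7, then comes the central N8 with its formal positive charge, and the chain ends at N5, which is drawn with the negative charge and bears no substituent. The alkyne `CO[C:3]#[C:2]C` has two different ends: C3 holds a methoxy group through oxygen, and C2 holds a methyl group. In the product `CO[c:3]1[n:7](-c2ccc(F)cc2)[n:8][n:5][c:2]1C` all five labelled atoms belong to one triazole ring, with the aryl group on nitrogen next to the carbon that carries the methoxy group, and the methyl carbon next to the unsubstituted nitrogen.

The bookkeeping of bonds is short. N7-C3 forms and N5-C2 forms, and these two new bonds close the ring. In the drawings the triple bond C3-C2 of the alkyne ends up as a ring bond of the triazole. The reacting atoms make a ring of five atoms at the transition state.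

That leaves questions the drawings cannot settle. How high is the climb? Where on the way between the two partners and the triazole does the top of the hill lie? Do the two new bonds close in a single event or does the path show separate episodes? And with a methoxy group at one alkyne carbon and a methyl group at the other, how do the two new bonds compare at the top?

Two conventions are needed to read what comes next. On energies, what follows is electronic energy at B3LYP-D3(BJ)/def2-SVP in the gas phase wherever nothing else is named, with each barrier counted from the complex of the two partners. On bonding, by bond order is meant the Wiberg bond order in the IAO basis.

Now walk the path from the reactant end, watching the two gaps between nitrogen and carbon. The opening view is this: at 3% of the stretch of the path in which the bonds change the electronic energy at B3LYP-D3(BJ)/def2-SVP in the gas phase is 16.3 kcal/mol above the complex of the two partners, with N7-C3 at 2.40 Å (bond order 0.08), N5-C2 at 2.55 Å (0.07).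

The next thing to look for is the top itself. In the calculation the transition state comes at 28% of the stretch of the path in which the bonds change. A look at the two closing gaps there is worthwhile: at 28% of the stretch of the path in which the bonds change the electronic energy at B3LYP-D3(BJ)/def2-SVP in the gas phase is 21.2 kcal/mol above the complex of the two partners, with N7-C3 at 2.20 Å (bond order 0.24), N5-C2 at 2.22 Å (0.27). On the position of this summit, judged by how far the bond changes have come, the transition state is early. As for the two new bonds, N5-C2 and N7-C3 are about equally far along at the transition state.

The height of the hill comes out as a 21.2 kcal/mol barrier in electronic energy above the complex of the two partners at B3LYP-D3(BJ)/def2-SVP in the gas phase. A second energy evaluation on the same geometries yields a 25.1 kcal/mol barrier in electronic energy above the complex of the two partners at ωB97M-V/def2-TZVP//B3LYP-D3(BJ)/def2-SVP in the gas phase.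

Beyond the top, the question is whether anything interrupts the ring closure. The computed profile is plain on this: along the path the bonds change in one stage. Each new bond also has its own midpoint on the way: N7-C3 is half changed at 56% of the stretch of the path in which the bonds change, and N5-C2 is half changed at 53% of that stretch.

What remains is the product end, where the five labelled atoms already make up the triazole ring and the two nitrogen-carbon distances are those of ring bonds: at 97% of the stretch of the path in which the bonds change the electronic energy at B3LYP-D3(BJ)/def2-SVP in the gas phase is 46.8 kcal/mol below the complex of the two partners, with N7-C3 at 1.48 Å (bond order 1.11), N5-C2 at 1.39 Å (1.25).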